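`[CH:8]#[N+:5][O-:4].FC(F)[C:6](C(F)(F)F)=[O:1]`

Let us begin with what stays the same in both reactions. One partner is `[O:1]=[C:6](C(F)F)C(F)(F)F` in each, with its carbonyl carbon C6 and carbonyl oxygen O1, a difluoromethyl group and a trifluoromethyl group on C6. The other partner brings the same three-atom chain, C8, N5 and O4. We write the whole step on the board for the hydrogen case: `[CH:8]#[N+:5][O-:4].FC(F)[C:6](C(F)(F)F)=[O:1]>>FC(F)[C@:6]1(C(F)(F)F)[O:4][N:5]=[CH:8][O:1]1`. Reading across the arrow, C8-O1 forms, O4-C6 forms, and O1-C6 drops to a single bond. A ring of five atoms closes, and going round it we meet C6, O4, N5, C8 and O1, with a double bond between N5 and C8.

What differs is one group on C8: we compare `[CH:8]#[N+:5][O-:4]` with `[O-:4][N+:5]#[C:8]Cl`, the hydrogen member and the chloro member. C8 is one end of a new bond, and the varied group sits directly on that reacting atom. The chloro member ends in `FC(F)[C@:6]1(C(F)(F)F)[O:4][N:5]=[C:8](Cl)[O:1]1`, with the group still on C8.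

That leaves us with some open questions. What happens to the barrier? How long is the new bond at C8 in each saddle point? What about the new bond at the other end of the chain? And where does each step end?

We need energies now, and for those, barriers are counted from the separated molecules; unless something else is named they are given in electronic energy, in the gas phase, at ωB97M-V/def2-TZVP//B3LYP-D3(BJ)/def2-SVP. In the calculation, going from the hydrogen member to the chloro member lowers the barrier in electronic energy above the separated molecules at ωB97M-V/def2-TZVP//B3LYP-D3(BJ)/def2-SVP in the gas phase by 5.8 kcal/mol, from 7.2 kcal/mol to 1.4 kcal/mol.

Now to the saddle points, starting with the bond at the carbon that carries the change. C8-O1 at the transition state of the chloro member, 2.04 Å, is longer than that bond at the transition state of the hydrogen member, 1.98 Å. To follow the change in that bond, we fix our terms: by bond order is meant the Wiberg bond order in the IAO basis, at B3LYP-D3(BJ)/def2-SVP. In the calculation, C8-O1 has made 29% of its change in bond order at the transition state of the hydrogen member, and C8-O1 has made 24% of its change in bond order at the transition state of the chloro member.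

Next we turn to the other new bond, at the opposite end of the chain. The two members are about the same in the O4-C6 distance and the share of its change in bond order that O4-C6 has made, all at the transition state. Let us put the two new bonds side by side inside one saddle point at a time. For the hydrogen case, O4-C6 at the transition state of the hydrogen member, 2.06 Å, is longer than C8-O1, 1.98 Å. For the chloro case, C8-O1 at the transition state of the chloro member, 2.04 Å, and O4-C6, 2.06 Å, are about the same. As for the place on the path, the transition state is early in both members.

Where does each step end? The calculation has it that the reaction energy in electronic energy between the separate, relaxed molecules of the two sides at ωB97M-V/def2-TZVP//B3LYP-D3(BJ)/def2-SVP in the gas phase for the chloro member, -52.7 kcal/mol, is lower than that for the hydrogen member, -44.8 kcal/mol.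

Finally, back to the barriers, the barrier in electronic energy above the separated molecules at B3LYP-D3(BJ)/def2-SVP in the gas phase for the hydrogen member, 5.6 kcal/mol, is higher than that for the chloro member, -0.4 kcal/mol.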